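In `CO[C:1]1=[CH:6][CH:5]=[CH:7]C1.FC(F)(F)[CH:9]=[O:4]>>CO[C@:1]12C[C@H:7]([CH:5]=[CH:6]1)[O:4][C@@H:9]2C(F)(F)F` the bonds to be made are C1-C9 and C7-O4, and nothing has to break outright. The step drawn here, read from left to right, is a hetero-Diels-Alder reaction of a diene with a heterodienophile. C9-O4 drops to a single bond, C1-C6 and C5-C7 each drop to a single bond as well, and C6-C5 rises to a double bond.

The diene is `CO[C:1]1=[CH:6][CH:5]=[CH:7]C1`, plainly `COC1=CC=CC1`: a five-membered carbon ring holding the double bonds C1-C6 and C5-C7, linked through the single bond C6-C5. The fifth ring atom is a methylene carbon, and it stands between C7 and C1. The two diene ends are C1 and C7, and they are not alike. C1 carries the methoxy group and has no hydrogen, while C7 carries one hydrogen. C6 and C5, the inner diene carbons, carry one hydrogen each.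

The heterodienophile is `FC(F)(F)[CH:9]=[O:4]`, plainly `O=CC(F)(F)F`: an aldehyde, with C9 double-bonded to O4. C9 carries one hydrogen and the trifluoromethyl group, and O4 carries nothing beyond C9.

The product is `CO[C@:1]12C[C@H:7]([CH:5]=[CH:6]1)[O:4][C@@H:9]2C(F)(F)F`, a bicycle. Its new six-membered ring runs through C1, C6, C5, C7, O4 and C9, and the old methylene carbon bridges C1 and C7 across that ring. C1 is now a quaternary carbon bearing the methoxy group and C9. C7 now bears O4 beside its hydrogen, and C9 now bears C1 beside its hydrogen and the trifluoromethyl group.

Both barriers are electronic energies in the gas phase, counted from the separated molecules, on geometries from B3LYP-D3(BJ)/def2-SVP. At M06-2X/def2-TZVP this step's barrier is 13.8 kcal/mol, at ωB97M-V/def2-TZVP 13.2 kcal/mol: a move by -0.6 kcal/mol. Its class, 638 steps computed alike, has a median of -0.2 kcal/mol for that change, with eight of ten from -1.2 kcal/mol to +0.8 kcal/mol: this step lies inside that span. Between M06-2X/def2-TZVP and ωB97M-V/def2-TZVP the class's median move is small, -0.2 kcal/mol: on a next step of this class computed alike it is the allowance that counts: 1.0 kcal/mol around the barrier at M06-2X/def2-TZVP with the median added, as in eight of ten or more of these steps. Held against this step: the sum, 13.6 kcal/mol, lies 0.4 kcal/mol from the barrier at ωB97M-V/def2-TZVP, 13.2 kcal/mol: inside the allowance.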